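Bonds to make, bonds to change: the labels in `[CH:7]#[N+:4][CH2-:2].C/[CH:1]=[CH:9]/Sc1ccccc1>>C[C@@H:1]1[CH:7]=[N:4][CH2:2][C@H:9]1Sc1ccccc1` name them all. The step drawn here, read from left to right, is a 1,3-dipolar cycloaddition of a nitrile ylide to an alkene.

C7-C1 and C2-C9 are the two bonds to be made. C1-C9 drops to a single bond. No bond breaks outright.

Take the ylide, a chain of three heavy atoms: C7, N4 and C2. C7 is a carbon with one hydrogen, joined by a triple bond to N4. N4 carries the formal positive charge and a single bond to C2. C2 is a methylene end with the formal negative charge. The molecule has nothing beyond these three heavy atoms and their hydrogens, with no substituent on either carbon.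

The alkene has its double bond between C1 and C9, and each of these carbons bears one hydrogen. C1 also carries a methyl group. C9 also carries a sulfur atom, and that sulfur carries a phenyl ring. As drawn, the methyl group and the sulfur stand trans across the double bond.

The drawing also fixes which end pairs with which. C7, the end of the ylide with the triple bond, bonds to C1, the carbon with the methyl group. C2, the methylene end, bonds to C9, the carbon with the sulfur.

The product is a neutral five-membered ring of C1, C7, N4, C2 and C9. The formal charges on N4 and C2 are gone, and the ring holds one carbon-nitrogen double bond in place of the ylide's triple bond. C7 bears its hydrogen on that double bond, C2 is a ring methylene, and C1 and C9 are stereocentres that keep the methyl group and the sulfur.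

B3LYP-D3(BJ)/def2-SVP for energies, geometries and harmonic frequencies alike, ideal gases at 298.15 K and 1 atm each; in this class two molecules meet at the saddle point, and barriers count from the separated molecules. A Gibbs free energy of activation adds to the electronic barrier the changes in zero-point energy, thermal enthalpy and, times minus the temperature, entropy. A correction of +13.3 kcal/mol leads from 4.0 kcal/mol in electronic energy to 17.3 kcal/mol in free energy. By itself the entropy term is +12.5 kcal/mol: two molecules that moved freely are one unit at the saddle point, and that motion is now vibration. 104 reactions counted for the class: a median correction of +13.2 kcal/mol, four in five between +12.6 kcal/mol and +13.8 kcal/mol; here it lies inside that range. A margin of 0.6 kcal/mol around the electronic barrier plus 13.2 kcal/mol took in at least four in five of these reactions: keep it for a further reaction. Here: 4.0 kcal/mol plus 13.2 kcal/mol makes 17.2 kcal/mol, against 17.3 kcal/mol computed: 0.1 kcal/mol apart, inside the margin.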